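`CC(C)(C)[N+:8]([B-:9](Cl)(Cl)[CH2:4][CH:2]=[CH2:3])=[CH2:7]`

The ring in which the bonds change has six atoms, C3, C2, C4, B9, N8 and C7, and it can be read from the tert-butyl member as drawn, `CC(C)(C)[N+:8]([B-:9](Cl)(Cl)[CH2:4][CH:2]=[CH2:3])=[CH2:7]>>CC(C)(C)[N:8]([B:9](Cl)Cl)[CH2:7][CH2:3][CH:2]=[CH2:4]`. C3 is the terminal carbon of the chain on B9, and C7 is the methylene end on N8. C3-C7 forms and C4-B9 breaks. C2-C4 rises to a double bond, C3-C2 drops to a single bond, and N8-C7 drops to a single bond.

The second member, `[CH2:3]=[CH:2][CH2:4][B-:9](Cl)(Cl)[N+:8](=[CH2:7])C1OCCO1`, differs from `[CH2:3]=[CH:2][CH2:4][B-:9](Cl)(Cl)[N+:8](=[CH2:7])C(C)(C)C` in one group: a 1,3-dioxolan-2-yl group stands on N8 in place of the tert-butyl group. N8 lies in the ring, between C7, which takes on the new bond, and B9, which gives up C4. The group itself stands outside the ring. How high is the barrier in each member? What does the exchange do to each of the two bonds at the neighbours of N8?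

Unless something else is named, an energy here is an electronic energy at ωB97M-V/def2-TZVP on geometries from B3LYP-D3(BJ)/def2-SVP in the gas phase and a barrier is counted from the reactant at its lowest located minimum. The members are compared by their boat transition states, and the chair ones are left out. From the tert-butyl member to the 1,3-dioxolan-2-yl member the barrier in electronic energy above the reactant at its lowest located minimum at ωB97M-V/def2-TZVP//B3LYP-D3(BJ)/def2-SVP in the gas phase goes down by 6.9 kcal/mol, from 21.1 kcal/mol to 14.2 kcal/mol. Beside that stands a second pair of barriers: the barrier in electronic energy above the reactant at its lowest located minimum at B3LYP-D3(BJ)/def2-SVP in the gas phase for the tert-butyl member, 16.1 kcal/mol, is higher than that for the 1,3-dioxolan-2-yl member, 10.7 kcal/mol.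

Now the transition states, one bond at a time. By bond order is meant the Wiberg bond order in the IAO basis, by charge the IAO charge, at B3LYP-D3(BJ)/def2-SVP. The new bond C3-C7 closes at C7, next to N8. What does the exchange at N8 do to this bond? The two members are about the same in the C3-C7 distance, the charge on C3, the charge on C4 and the charge on B9, all at the transition state. Now C4-B9, the bond at the other neighbour of N8. In the optimised structures, C4-B9 at the transition state of the tert-butyl member, 1.98 Å, is longer than that bond at the transition state of the 1,3-dioxolan-2-yl member, 1.82 Å. C7 carries a charge worth setting beside this: the charge on C7 at the transition state of the tert-butyl member, -0.11 e, is more negative than that at the transition state of the 1,3-dioxolan-2-yl member, -0.08 e.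

Where along the path does each saddle point stand? The transition state of the tert-butyl member is central, whereas the transition state of the 1,3-dioxolan-2-yl member is early. Of the two bonds, C3-C7 is further along than C4-B9 at the transition state of the 1,3-dioxolan-2-yl member.

Where does each step end? The products are `C=CCCN(B(Cl)Cl)C(C)(C)C` and `C=CCCN(B(Cl)Cl)C1OCCO1`. The reaction energy in electronic energy between the reactant and the product, each at its lowest located minimum at ωB97M-V/def2-TZVP//B3LYP-D3(BJ)/def2-SVP in the gas phase for the tert-butyl member, -18.3 kcal/mol, is higher than that for the 1,3-dioxolan-2-yl member, -24.7 kcal/mol.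

Which distance at the transition state goes along with the barrier in this pair?

In this pair the lower barrier in electronic energy above the reactant at its lowest located minimum at ωB97M-V/def2-TZVP//B3LYP-D3(BJ)/def2-SVP in the gas phase goes with the shorter C4-B9 distance at the transition state.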